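`C[Si:9](C)(C)[C@@H:1]1[CH:8]=[CH:7][CH:5]=[C:6]1c1ccco1>>C[Si:9](C)(C)[C:6]1(c2ccco2)[CH:1]=[CH:8][CH:7]=[CH:5]1`

`CCO[C:6]1=[CH:5][CH:7]=[CH:8][C@@H:1]1[Si:9](C)(C)C>>CCO[C:6]1([Si:9](C)(C)C)[CH:5]=[CH:7][CH:8]=[CH:1]1`

As drawn, from left to right, either reaction is a [1,5]-sigmatropic shift of a silyl group around a cyclopentadiene ring.

The single change between the two structures is the group on C6: the 2-furyl member carries a 2-furyl ring there, bonded through the ring carbon beside its oxygen, and the ethoxy member carries an ethoxy group, bonded through its oxygen. The rest of the drawing is shared. Each reactant is a cyclopentadiene whose five-membered carbon ring runs C1, C8, C7, C5, C6 and back to C1. C1 is the saturated ring carbon and bears a hydrogen and a trimethylsilyl group, attached through Si9. The ring's double bonds are C6-C5 and C7-C8. In both reactions the Si9-C1 bond breaks and the Si9-C6 bond forms. In the same step C1-C8 rises to a double bond, as does C5-C7. C6-C5 drops to a single bond, as does C7-C8. The varied group therefore stands on an atom that takes up a bond, and C1, the atom that gives up the silyl group, is the direct ring neighbour of C6. Each product is again a cyclopentadiene, with C6 as its saturated ring carbon: C6 holds Si9 and the 2-furyl ring in the 2-furyl member, Si9 and the ethoxy group in the ethoxy member.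

Gaps of 1.0 kcal/mol or less are left uncalled; either member's barrier starts from the reactant at its lowest located minimum; no structure is optimised anew for either level: the geometries are those of B3LYP-D3(BJ)/def2-SVP; the barriers are given in electronic energy, in the gas phase.

At B3LYP-D3(BJ)/def2-SVP, the 2-furyl member has a barrier of 17.4 kcal/mol and the ethoxy member one of 22.7 kcal/mol: the two lie 5.3 kcal/mol apart, and the 2-furyl member has the lower barrier.

At ωB97M-V/def2-TZVP the barrier is 15.4 kcal/mol for the 2-furyl member and 21.4 kcal/mol for the ethoxy member; between the two lies a gap of 6.0 kcal/mol, the 2-furyl member being the lower.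

Going from B3LYP-D3(BJ)/def2-SVP to ωB97M-V/def2-TZVP, the barrier of the 2-furyl member moves by -2.0 kcal/mol, that of the ethoxy member by -1.3 kcal/mol; the ethoxy member's barrier less the 2-furyl member's makes a gap of +5.3 kcal/mol before the change and of +6.0 kcal/mol after, a move of 0.7 kcal/mol.

With 132 pairs of 107 reactions of this class counted, the median size of a barrier's move is 1.8 kcal/mol, that of a gap's move 0.6 kcal/mol; 1.0 kcal/mol or less is the move of eight gaps in ten; of the 98 pairs whose gap is called at B3LYP-D3(BJ)/def2-SVP, the order at ωB97M-V/def2-TZVP is the same in 96, the reverse in none and too close to call in 2; the class's count takes in this pair too.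

With a further pair of the class in view, carry the gap over from B3LYP-D3(BJ)/def2-SVP to ωB97M-V/def2-TZVP unchanged and allow 1.0 kcal/mol, which covers eight cases of ten; against a gap's 0.6 kcal/mol, a barrier's own median move is 1.8 kcal/mol: twice as much or more; these numbers are on the change of level alone, not on how true either level is.

Worked on this pair: a move of 0.7 kcal/mol, within the allowance of 1.0 kcal/mol; and the order stands: the lower barrier is the 2-furyl member's at B3LYP-D3(BJ)/def2-SVP and at ωB97M-V/def2-TZVP.

How often such an estimate holds was counted on some computed cases of the class; for further cases it may hold less often.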